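`COC[CH2:6][OH:8].C[CH:3]=[O:9]>>COC[CH:6]=[O:8].C[CH2:3][OH:9]`

`COC[CH2:6][OH:8].CC(C)[CH:3]=[O:9]>>COC[CH:6]=[O:8].CC(C)[CH2:3][OH:9]`

Each of the two reactions drawn here, read from left to right, is an uncatalysed transfer of two hydrogens from an alcohol to a carbonyl group.

The single change between the two structures is the group on C3: a methyl group in the methyl member, an isopropyl group in the isopropyl member, attached through its central carbon, which carries two methyl groups. C3 is the carbonyl carbon of the aldehyde and receives a new bond in both reactions, and the changed group sits directly on that reacting atom. The aldehyde is acetaldehyde in the methyl member and isobutyraldehyde in the isopropyl member. The alcohol is the same in both: a two-carbon chain with a methoxy group at one end, and at the other C6, which bears the hydroxyl oxygen O8. H6 sits on C6 and H8 on O8. In both members, H6-C6 breaks and H6-C3 forms, which carries H6 from the alcohol carbon to the aldehyde carbon. O8-H8 breaks and H8-O9 forms, which carries H8 from the alcohol oxygen to the carbonyl oxygen O9. C6-O8 rises to a double bond, and C3-O9 drops to a single bond. The products are methoxyacetaldehyde, with C6 as its carbonyl carbon, in both members, and an alcohol: ethanol in the methyl member, isobutyl alcohol in the isopropyl member.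

Both members' barriers are counted from the separated molecules; each structure is optimised at B3LYP-D3(BJ)/def2-SVP, and the harmonic frequencies are computed on it at the same level; the level B3LYP-D3(BJ)/def2-SVP and the gas phase hold for every barrier here; no lower barrier is named where the two lie within 1.0 kcal/mol; to get the zero-point-corrected energy, the harmonic vibrations' zero-point energy is added to the electronic energy.

The methyl member's barrier stands at 22.2 kcal/mol and the isopropyl member's at 20.5 kcal/mol in electronic energy; between the two lies a gap of 1.7 kcal/mol, the isopropyl member being the lower.

The methyl member comes to a barrier of 19.6 kcal/mol in the zero-point-corrected energy, the isopropyl member to one of 17.5 kcal/mol; the isopropyl member's is the lower by 2.1 kcal/mol.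

Between electronic energy and the zero-point-corrected energy the two barriers move by -2.6 kcal/mol (the methyl member) and -3.0 kcal/mol (the isopropyl member); taken as the isopropyl member's barrier less the methyl member's, the gap is -1.7 kcal/mol in electronic energy and -2.1 kcal/mol in the zero-point-corrected energy, a move of 0.4 kcal/mol.

Taking the counted pairs of the class together, 250 pairs of 226 reactions, a single barrier moves by a median of 2.5 kcal/mol, the gap of a pair by a median of 0.2 kcal/mol, signs left aside; eight of ten gaps keep within 0.3 kcal/mol; 136 of the pairs have a gap that is called in electronic energy: in the zero-point-corrected energy the order is kept in 118 of these, turned round in none and too close to call in 18; this pair is one of those counted.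

Where a further pair of the class comes in, the estimate of the gap in the zero-point-corrected energy is the gap in electronic energy, to within 0.3 kcal/mol in eight cases of ten; the barriers themselves move at least twice as far: 2.5 kcal/mol in the median against 0.2 kcal/mol; how true the harmonic treatment is lies outside these numbers.

This pair's gap moves by 0.4 kcal/mol, beyond the 0.3 kcal/mol that eight of ten keep; the pair's order holds: the isopropyl member has the lower barrier in electronic energy and in the zero-point-corrected energy.

How often such an estimate holds was counted on some computed cases of the class; for further cases it may hold less often.

On the same geometries the more reliable ωB97M-V/def2-TZVP gives electronic barriers of 30.7 kcal/mol for the methyl member and 29.1 kcal/mol for the isopropyl member.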